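`COC(=O)[C@H]1[C@H]([N+](=O)[O-])[C@@H:5]2[N:7]=[N:8][C@@:2]1(C)[N:1]=[N:4]2>>COC(=O)[C@H]1[C@H]([N+](=O)[O-])[CH:5]=[N:7][N:8]=[C:2]1C.[N:4]#[N:1]`

`CC[C@@H]1[C@@H](C(=O)OC)[C@:2]2(C)[N:8]=[N:7][C@H:5]1[N:4]=[N:1]2>>CC[C@@H]1[C@@H](C(=O)OC)[C:2](C)=[N:8][N:7]=[CH:5]1.[N:4]#[N:1]`

The two reactions drawn here belong to one class: read from left to right, each is a retro-Diels-Alder loss of dinitrogen from the bridged adduct of an azine and an alkene or allene.

One group separates these two structures: the nitro member has a nitro group where the ethyl member has an ethyl group. Each molecule is a bridged bicycle with two bridgehead carbons, C2 and C5. Three bridges of two atoms each run between them: N1-N4, N7-N8 and a pair of ring carbons with one hydrogen each. Both nitrogen bridges are drawn as double bonds. C2 carries a methyl group and C5 a hydrogen. Of the two bridge carbons, the one bonded to C2 bears a methyl ester in both members. The one bonded to C5 bears the changed group, attached through nitrogen in the nitro member and through carbon in the ethyl member. That group sits on neither of the atoms that lose a bond to nitrogen; its carbon is the neighbour of C5.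

In both members, C2-N1 and N4-C5 break, and no new bond forms. N1-N4 leaves as dinitrogen, its double bond now a triple bond. C2-N8 and C5-N7 rise to double bonds, and N7-N8 drops to a single bond. The products are dinitrogen and a ring of six atoms, four carbons and two nitrogens, which keeps the methyl group, the ester and the changed group.

Two barriers that lie 1.0 kcal/mol or less apart count as too close to call; the kind of energy and the level stay the same throughout: electronic energy, at B3LYP-D3(BJ)/def2-SVP; one set of geometries, from the gas phase, serves both media; for either member a barrier is the height above the reactant at its lowest located minimum.

For the nitro member the barrier in the gas phase is 8.4 kcal/mol, for the ethyl member it is 9.4 kcal/mol: 1.0 kcal/mol apart, and so too close to call.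

In a conductor-like polarizable continuum model of acetonitrile the calculation gives 8.5 kcal/mol for the nitro member and 9.6 kcal/mol for the ethyl member, a gap of 1.1 kcal/mol with the nitro member as the lower.

With the change of medium the nitro member's barrier moves by +0.1 kcal/mol and the ethyl member's by +0.2 kcal/mol; the ethyl member's barrier less the nitro member's makes a gap of +1.0 kcal/mol before the change and of +1.1 kcal/mol after, a move of 0.1 kcal/mol.

Over 416 counted pairs, made of 385 reactions of this class, barriers move by 1.7 kcal/mol in the median, gaps by 0.1 kcal/mol, each taken without its sign; in eight of ten pairs the gap moves by 0.3 kcal/mol at most; 71 of the pairs have a gap that is called in the gas phase: in the conductor-like model of acetonitrile the order is kept in 44 of these, turned round in none and too close to call in 27; this pair is one of those counted.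

With a further pair of the class in view, carry the gap over from the gas phase to the conductor-like model of acetonitrile unchanged and allow 0.3 kcal/mol, which covers eight cases of ten; against a gap's 0.1 kcal/mol, a barrier's own median move is 1.7 kcal/mol: twice as much or more; these numbers leave aside how near the continuum model comes to the truth.

The gap of this pair moves by 0.1 kcal/mol, which lies within the 0.3 kcal/mol that covers eight cases of ten; the order of the two is too close to call in the gas phase and called in the conductor-like model of acetonitrile, with the nitro member the lower.

How often such an estimate holds was counted on some computed cases of the class; for further cases it may hold less often.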